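`C[N-:1][N+:3]#[C:4]C(F)(F)F.CC[C:2](C)=[CH2:7]`

Bonds to make, C4-C7 and N1-C2, and multiple bonds to open by one order, C4-N3 and C7-C2, all sit in `C[N-:1][N+:3]#[C:4]C(F)(F)F.CC[C:2](C)=[CH2:7]>>CC[C@:2]1(C)[N:1](C)[N:3]=[C:4](C(F)(F)F)[CH2:7]1`. As drawn, from left to right, this step is a 1,3-dipolar cycloaddition of a nitrile imine to an alkene. The nitrile imine is `C[N-:1][N+:3]#[C:4]C(F)(F)F`, an open chain. Reading along it: a methyl group on N1, then N3, then C4, then a trifluoromethyl group on C4. N1 carries the formal negative charge and N3 the formal positive one, so the molecule is neutral overall. N3 and C4 share a triple bond, and none of N1, N3 or C4 has a hydrogen. The alkene is `CC[C:2](C)=[CH2:7]`. Its double bond is C7-C2. C7 is the methylene end, with two hydrogens; C2 has no hydrogen and carries a methyl group and an ethyl group. Note the pairing of the ends: C4, with its trifluoromethyl group, bonds to the methylene end C7, and N1, with its methyl group, bonds to C2. N3 takes part in neither new bond. What is new in `CC[C@:2]1(C)[N:1](C)[N:3]=[C:4](C(F)(F)F)[CH2:7]1` is a five-membered ring of N1, N3, C4, C7 and C2, closed by the new bonds C4-C7 and N1-C2. C7-C2 drops to a single bond, and C4-N3, triple on the left, is a double bond in the ring. The formal charges are gone. C4 now bears N3, C7 and the trifluoromethyl group; N1 bears its methyl group, N3 and C2. C2 bears four different groups, methyl, ethyl, N1 and C7, and is drawn as one stereoisomer. Both barriers are electronic energies in the gas phase, counted from the complex of the two partners, on geometries from B3LYP-D3(BJ)/def2-SVP. The two molecules first bind to a complex that lies 6.3 kcal/mol below them at B3LYP-D3(BJ)/def2-SVP; from the separated molecules the saddle point stands at 1.9 kcal/mol: the barriers here count from the complex, where the climb starts. One caution: in a basis of this size each partner borrows the other's basis functions once the two are close, which lowers the complex and the transition state by a few kcal/mol against the separated molecules (basis-set superposition). The barrier of this step: 8.2 kcal/mol at B3LYP-D3(BJ)/def2-SVP; 8.8 kcal/mol at B3LYP-D3(BJ)/def2-TZVP; the move, +0.6 kcal/mol. Its class, 285 steps computed alike, has a median of +0.7 kcal/mol for that change, with eight of ten from +0.1 kcal/mol to +1.5 kcal/mol: this step lies inside that span. For a next step of this class computed alike: add the class's median to the barrier at B3LYP-D3(BJ)/def2-SVP and allow for 0.8 kcal/mol: in eight of ten or more of these steps the sum lay that near the barrier at B3LYP-D3(BJ)/def2-TZVP. On this step itself 8.2 kcal/mol with the median added gives 8.9 kcal/mol, 0.1 kcal/mol from the 8.8 kcal/mol at B3LYP-D3(BJ)/def2-TZVP: within that allowance; taken as it is, the barrier at B3LYP-D3(BJ)/def2-SVP misses that at B3LYP-D3(BJ)/def2-TZVP by 0.6 kcal/mol; this step is one of the 285 steps counted.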